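Which bonds form and which break in these two reactions?

The first reaction is `[H]/N=C(/[C:7](C)=[O:14])[CH:6](C)[OH:13]>>[H]/N=C(/[CH:7](C)[OH:14])[C:6](C)=[O:13]`, and the second reaction is `C[C:9](N)([OH:8])/[CH:2]=[CH:10]\N>>C[C:9]1(N)[CH:10](N)[CH:2]1[OH:8]`. Take the first reaction. Two bonds form in it, C7-H6 and O14-H13, and two break, C6-H6 and O13-H13. Beside those four changes, C6-O13 rises to a double bond and C7-O14 drops to a single bond. Now read the molecule behind the labels. At its heart stands an imine carbon, doubly bonded to a nitrogen that carries one hydrogen. That carbon holds two arms. One arm is an acetyl group: C7 bears a methyl group and a doubly bonded O14, a ketone carbon. The other arm is a secondary alcohol: C6 bears a methyl group, the hydrogen H6 and the oxygen O13, and O13 in turn bears H13. Follow the two hydrogens. H6 leaves C6 and arrives on C7, and H13 leaves O13 and arrives on O14. Both travel from the alcohol arm to the ketone arm. In the product, C6 carries its methyl group and a doubly bonded O13, the new ketone. C7 carries its methyl group, the former H6 and the hydroxyl group of O14 and the former H13, the new alcohol. The two arms have traded roles. Read without labels, the two sides of the drawing hold the same groups on the same imine carbon, one ketone arm and one alcohol arm; the labels alone tell which atom went where. At the transition state the reacting atoms form a ring of six atoms: go round from C6 to H6, on to C7, then O14, then H13, then O13, and back to C6. The imine carbon carries no label, and none of its bonds is among those that change; the nitrogen and its hydrogen stay as drawn.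

Turn to the second reaction. Its molecule is built round the double bond C2-C10. C10 bears an amino group and one hydrogen. C2 bears one hydrogen and is joined to C9. C9 is a saturated carbon with four partners: a methyl group, an amino group, the hydroxyl oxygen O8 and C2. Two bonds form here, C9-C10 and C2-O8, and one breaks, C9-O8. C2-C10 drops to a single bond. The bond between C2 and C9 stays as drawn. Follow the oxygen: O8 leaves C9 and arrives on its neighbour C2, and it takes its hydrogen along. C9 takes up C10 as a new partner in place of O8. The product holds a three-membered carbon ring made of C2, C9 and C10, where the reactant holds no ring at all. On that ring C9 keeps its methyl and amino groups, C10 keeps its amino group and its hydrogen, and C2 keeps its hydrogen and now carries the hydroxyl group. At the transition state the reacting atoms form a ring of four atoms: C9, C10, C2 and O8. Every hydrogen in this drawing stays on the atom that held it at the start: on the methyl group, on the two amino groups, on C2, on C10 and on O8.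

Now set the two drawings beside each other. Each has one molecule on the left and one on the right. Each holds carbon, nitrogen, oxygen and hydrogen, and each has a methyl group and a hydroxyl group on its left side. Count the atoms other than hydrogen: eight in the first reaction, seven in the second. The first molecule has two oxygens and one nitrogen, the second molecule one oxygen and two nitrogens. Count the bonds to hydrogen off the drawings: nine on each side of the first reaction, ten on each side of the second. In the first reaction every link between atoms other than hydrogen stays; a double bond to oxygen moves from one arm to the other, and the two moving atoms are both hydrogens. In the second reaction the moving atom is an oxygen, a carbon-oxygen bond breaks, a carbon-oxygen bond and a carbon-carbon bond form, and the double bond between carbons is gone from the product. One drawing ends with the same ring count it began with, none, and the other ends with a ring. The ring of reacting atoms has six members in the first reaction and four in the second.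

Laid side by side, in the first reaction a hydrogen is among the atoms whose bonds form or break, in the second reaction none is; both start from one molecule and end as one; the two are paired because their electronic barriers lie within 5.0 kcal/mol, their heavy atoms within three, they share no molecule and are not of one class.

The level is ωB97M-V/def2-TZVP on geometries from B3LYP-D3(BJ)/def2-SVP in the gas phase throughout; each barrier is counted from the minimum at the reactant end of the path. Temperature 298.15 K; zero-point and thermal terms from a frequency calculation at B3LYP-D3(BJ)/def2-SVP.

For the first reaction, in kcal/mol: 63.2 in electronic energy, 57.8 with zero-point energy, 57.4 as an enthalpy, 58.8 as a free energy (harmonic, 1 atm), 58.3 as a free energy (low modes after Grimme, 1 M). The second reaction's barrier in kcal/mol: electronic energy 66.5; with zero-point energy 63.4; enthalpy 63.5; free energy (harmonic, 1 atm) 63.1; free energy (low modes after Grimme, 1 M) 63.0.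

Moving the standard state from 1 atm to 1 M leaves both free-energy barriers as they are: in each reaction one species goes in and one saddle point comes out. Apart from the standard state, the last step moves the first reaction's barrier by about -0.5 and the second's by about -0.2 kcal/mol: the low modes' treatment after Grimme.

The second reaction's barrier is the higher in both: by 3.3 kcal/mol in electronic energy and by 4.7 kcal/mol in free energy (low modes after Grimme, 1 M), a gap wider by 1.4 kcal/mol. Step by step, the first reaction's barrier less the second's changes by -2.3 with zero-point energy, by -0.5 on the way to enthalpy, by +1.8 on the way to free energy and by -0.4 kcal/mol in the last step: together -1.4 kcal/mol, from -3.3 kcal/mol in electronic energy to -4.7 kcal/mol in free energy (low modes after Grimme, 1 M); a plus raises the first reaction's barrier against the second's. The largest of the four parts is that of zero-point energy; in 74 of every 100 pairs of this kind (a hydrogen at the changing bonds in one reaction alone; both from one molecule to one) drawn as this one is, computed alike, in which one step leads at all, the same step leads; the parts of zero-point energy and of the step to free energy have opposite signs. Adding zero-point energy moves the first reaction's barrier by -5.4 and the second reaction's by -3.1 kcal/mol: the first reaction's step is the lower by 2.3 kcal/mol.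

O13-H13 is the hydroxyl bond of the alcohol arm, on the oxygen attached to C6. Above 2,500 cm-1 the first reaction has nine modes in the reactant and seven at the saddle point, the second ten and ten; in both the first count equals the number of bonds to hydrogen atoms; the first reaction has two such modes fewer at its saddle point and two bonds to hydrogen that break, C6-H6 and O13-H13; the second reaction has none fewer and none that breaks.

For the stretches of the bonds to hydrogen in both drawings, and for everything else, the modes above 2,500 cm-1 move the first reaction's barrier by -9.5 and the second's by -1.4 kcal/mol: the first reaction's part is the lower by 8.1 kcal/mol; all other modes together move the first's by +4.1 and the second's by -1.7 kcal/mol.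

In our pair the atoms that shift between partners in the first reaction are hydrogens: the zero-point step is the lower where a hydrogen is among the atoms whose bonds form or break, as in 79 of 100 pairs of this kind; here every pair of the kind is counted, whichever step leads, and only the two zero-point steps are compared. The modes above 2,500 cm-1 are the stretches of the bonds to hydrogen; in the first reaction the two bonds to hydrogen that break have no such stretch at the saddle point, and these stretches' zero-point energy comes off the barrier; all other modes together take back 5.8 kcal/mol of the 8.1 kcal/mol that the modes above 2,500 cm-1 put between the two zero-point steps.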